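Let's talk through one step today, and here it is as drawn: `C[C:4](=[O:8])[N:6](C)[SiH2:7]c1ccccc1F>>C/[C:4]([O:8][SiH2:7]c1ccccc1F)=[N:6]\C`. What sits on the reacting atoms? N6 carries a methyl group, and it is bonded to the carbonyl carbon C4 and to Si7. C4 carries a methyl group of its own and the oxygen O8. Si7 carries two hydrogens and a benzene ring, and that ring has a fluorine on the carbon next to the one bonded to silicon. Now look at the right-hand side. Si7 is bonded to O8 there, and N6 still carries its methyl group and C4. Which bonds change? Si7-O8 forms and Si7-N6 breaks. In the same step N6-C4 rises to a double bond and C4-O8 drops to a single bond. As drawn, from left to right, this step is a 1,3-shift of a silyl group from nitrogen to oxygen.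

All of that you can read off the drawing. Where do the energies come from? The saddle point and the minima on both sides were optimised at B3LYP-D3(BJ)/def2-SVP, and every other level you meet today is a single point on those geometries. That leaves some questions open. How high is the barrier at each level? How far does the number differ from one level to the next? And what does each level give for the reaction energy? The setting, unless another is named: electronic energy, B3LYP-D3(BJ)/def2-SVP, the gas phase, with a barrier measured from the reactant at its lowest located minimum.

Start at the level of the geometries. For this step the calculation gives a barrier of 15.6 kcal/mol at B3LYP-D3(BJ)/def2-SVP in the gas phase, in electronic energy, above the reactant at its lowest located minimum. The two ends of the step are separated by a 6.7 kcal/mol reaction energy at B3LYP-D3(BJ)/def2-SVP in the gas phase, in electronic energy, between the reactant and the product, each at its lowest located minimum.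

What happens when only the basis set changes? The step then comes out with a barrier of 14.9 kcal/mol at B3LYP-D3(BJ)/def2-TZVP//B3LYP-D3(BJ)/def2-SVP in the gas phase, in electronic energy, above the reactant at its lowest located minimum. Its two ends are separated by a 5.1 kcal/mol reaction energy at B3LYP-D3(BJ)/def2-TZVP//B3LYP-D3(BJ)/def2-SVP in the gas phase, in electronic energy, between the reactant and the product, each at its lowest located minimum. From B3LYP-D3(BJ)/def2-SVP to B3LYP-D3(BJ)/def2-TZVP//B3LYP-D3(BJ)/def2-SVP the barrier, counted from the reactant at its lowest located minimum, moves by 0.7 kcal/mol: the two values count as about the same; both barriers are in electronic energy in the gas phase.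

Next, take another functional on the original basis set. Here you find a barrier of 15.5 kcal/mol at ωB97X-D/def2-SVP//B3LYP-D3(BJ)/def2-SVP in the gas phase, in electronic energy, above the reactant at its lowest located minimum. Beside it stands an 8.2 kcal/mol reaction energy at ωB97X-D/def2-SVP//B3LYP-D3(BJ)/def2-SVP in the gas phase, in electronic energy, between the reactant and the product, each at its lowest located minimum. From B3LYP-D3(BJ)/def2-SVP to ωB97X-D/def2-SVP//B3LYP-D3(BJ)/def2-SVP the barrier, counted from the reactant at its lowest located minimum, moves by 0.1 kcal/mol: the two values count as about the same; both barriers are in electronic energy in the gas phase.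

What about levels where functional and basis set both differ from the original pair? One of them yields a barrier of 16.6 kcal/mol at M06-2X/6-311+G(d,p)//B3LYP-D3(BJ)/def2-SVP in the gas phase, in electronic energy, above the reactant at its lowest located minimum. For the two ends it yields a 6.4 kcal/mol reaction energy at M06-2X/6-311+G(d,p)//B3LYP-D3(BJ)/def2-SVP in the gas phase, in electronic energy, between the reactant and the product, each at its lowest located minimum. The last one on our list brings a barrier of 12.7 kcal/mol at PBE0-D3(BJ)/def2-TZVP//B3LYP-D3(BJ)/def2-SVP in the gas phase, in electronic energy, above the reactant at its lowest located minimum. Its figure for the two ends is a 5.9 kcal/mol reaction energy at PBE0-D3(BJ)/def2-TZVP//B3LYP-D3(BJ)/def2-SVP in the gas phase, in electronic energy, between the reactant and the product, each at its lowest located minimum. From B3LYP-D3(BJ)/def2-SVP to PBE0-D3(BJ)/def2-TZVP//B3LYP-D3(BJ)/def2-SVP the barrier, counted from the reactant at its lowest located minimum, falls by 2.9 kcal/mol; both barriers are in electronic energy in the gas phase.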